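How much does the barrier of this step depend on the kind of calculation, and what do I allow for on a next step of its class?

Start with the groups on the reacting atoms, as drawn in `C=[C:2]([C:5](N)=[O:8])[C:1](=C)C>>C=[C:2]=[C:5](N)[O:8][C:1](=C)C`. A class means here the same pattern of bonds that form, break or change their order, between the same elements; its members are steps of two public data sets, computed anew.

In the reactant, C2 carries a methylene end through a double bond, and single bonds join it to C1 and to C5. C5 is the carbon of a primary amide group: it bears an amino group and a double bond to O8. C1 carries a methyl group and a second methylene end through a double bond. The reactant is therefore a diene with the amide group on one inner carbon and the methyl group on the other.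

The four reacting atoms lie along one chain of bonds, running C1, C2, C5, O8, with C1 at one end and O8 at the other. The step joins those two ends. The isopropenyl unit, which is C1 with its methyl group and its methylene end, changes its partner from C2 to O8. C1-O8 forms as the new bond, and C2-C1 breaks. C5-C2 rises to a double bond, and C5-O8 drops to a single bond. At the saddle point, C1, C2, C5 and O8 form a ring of four atoms.

What is new in the product, `C=[C:2]=[C:5](N)[O:8][C:1](=C)C`, is an allene unit and a carbon-oxygen-carbon link: C2 now stands between two double bonds, one to its methylene end and one to C5, while O8 bears two single bonds, to C5 and to C1.

Both barriers are electronic energies in the gas phase, counted from the minimum at the reactant end of the path, on geometries from B3LYP-D3(BJ)/def2-SVP. This step's barrier reads 91.2 kcal/mol at B3LYP/def2-SVP and 91.8 kcal/mol at B3LYP-D3(BJ)/def2-SVP, a move by +0.6 kcal/mol. Its class, 241 steps computed alike, has a median of +0.3 kcal/mol for that change, with eight of ten from -0.4 kcal/mol to +0.7 kcal/mol: this step lies inside that span. Between B3LYP/def2-SVP and B3LYP-D3(BJ)/def2-SVP the class's median move is small, +0.3 kcal/mol: on a next step of this class computed alike it is the allowance that counts: 0.7 kcal/mol around the barrier at B3LYP/def2-SVP with the median added, as in eight of ten or more of these steps. For this step too the sum came within the allowance: 91.5 kcal/mol, 0.3 kcal/mol from its barrier at B3LYP-D3(BJ)/def2-SVP; taken as it is, the barrier at B3LYP/def2-SVP misses that at B3LYP-D3(BJ)/def2-SVP by 0.6 kcal/mol; this step is one of the 241 steps counted.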